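`C[CH2:4][OH:6].c1cc(C[CH:9]=[O:7])ccn1`

Notes to self, hydrogen swap between two small molecules. C4 carries a methyl group, O6 and two hydrogens, one of them H4, and O6 carries H6. C9 is an aldehyde carbon, double-bonded to O7. Its other neighbour is a methylene group, and that group sits on a pyridine ring, on the ring carbon opposite the ring nitrogen. So H4 and H6 sit on two atoms bonded to each other, C4 and O6, and their destinations, C9 and O7, are bonded to each other as well.

The step as drawn: `C[CH2:4][OH:6].c1cc(C[CH:9]=[O:7])ccn1>>C[CH:4]=[O:6].c1cc(C[CH2:9][OH:7])ccn1`.

The step drawn here, read from left to right, is an uncatalysed transfer of two hydrogens from an alcohol to a carbonyl group.

Reading the two sides against each other: H4-C9 and H6-O7 form, H4-C4 and O6-H6 break. C4-O6 rises to a double bond, and C9-O7 drops to a single bond. The left-hand alcohol ends up as `CC=O`, and the aldehyde on the ring ends up as `OCCc1ccncc1`.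

What would one guess from this alone? The forecaster reasoned that one aldehyde and one primary alcohol become another aldehyde and another primary alcohol, so the transition state should be central. The forecaster judged the move of H4 between two carbons to be the hard part. The forecaster reasoned that carbon-hydrogen bonds were strong and that C9 was only weakly electrophilic with nothing to activate it. The shift of H6 between two oxygens should be easy, and it should trail the charge building on O7 as H4 arrives. The forecaster expected H4-C9 to change before O6-H6, and it expected a path in two stages with the transfer of H4 ahead of the shift of H6. The forecaster reasoned that charge separation on the way would raise the barrier.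

Now the path itself. Energies are given in electronic energy at B3LYP-D3(BJ)/def2-SVP in the gas phase and a barrier is counted from the complex of the two partners, unless something else is named. Charges are IAO charges and bond orders are Wiberg bond orders in the IAO basis.

Start with H4 on C4 and H6 on O6: the point at 27% of the stretch of the path in which the bonds change has an electronic energy at B3LYP-D3(BJ)/def2-SVP in the gas phase of 15.8 kcal/mol above the complex of the two partners, with 1.69 Å for H4-C9 (bond order 0.11), 1.51 Å for H6-O7 (0.15), 1.12 Å for H4-C4 (0.82), 0.98 Å for O6-H6 (0.72).

Where does the transition state lie? The blind forecast that the transition state would be central holds: at the transition state the four forming and breaking bonds stand, on average, at 49% of their change in bond order; under 40% counts as early and over 60% as late, so it is central; the per cent of the stretch measures something else, the place on the way.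

How high is the saddle? The calculation gives a barrier that comes to 33.4 kcal/mol in electronic energy above the complex of the two partners at ωB97M-V/def2-TZVP//B3LYP-D3(BJ)/def2-SVP in the gas phase. The path itself carries a barrier that comes to 28.0 kcal/mol in electronic energy above the complex of the two partners at B3LYP-D3(BJ)/def2-SVP in the gas phase. The blind forecast of 40.0 kcal/mol for the barrier in electronic energy above the complex of the two partners at B3LYP-D3(BJ)/def2-SVP in the gas phase proved 12.0 kcal/mol too high.

Do the bonds change together or one after the other? Along the path H4-C4 and O6-H6 change together. As to the sequence, the blind forecast that H4-C9 would change before O6-H6 along the path stays open: the calculation does not settle it. The forecast that the path would run in two stages does not hold: along the path the bonds change in one stage.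

Next, the former H4 on C9 and the former H6 on O7: the point at 77% of the stretch of the path in which the bonds change has an electronic energy at B3LYP-D3(BJ)/def2-SVP in the gas phase of 13.5 kcal/mol above the complex of the two partners, with 1.11 Å for H4-C9 (bond order 0.85), 0.98 Å for H6-O7 (0.72), 1.74 Å for H4-C4 (0.09), 1.52 Å for O6-H6 (0.15). At 77% of that stretch the path is not yet at its end: the energy there lies 14.6 kcal/mol above the minimum at the product end of the path. The step has a reaction energy of -1.1 kcal/mol in electronic energy between the minima at the two ends of the path at B3LYP-D3(BJ)/def2-SVP in the gas phase.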